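Which bonds have to be made and broken in `O=C(C(F)(F)F)[C@H:4]([C:8]#[CH:5])[O:3][CH:7]=[CH2:2]>>O=C(C(F)(F)F)[CH:4]=[C:8]=[CH:5][CH2:2][CH:7]=[O:3]`? C2-C5 has to form, joining the methylene carbon of the vinyl group to the terminal alkyne carbon. O3-C4 has to break, parting the ether oxygen from the carbon that carries the alkyne.

As drawn, from left to right, this step is a propargyl Claisen-type [3,3]-sigmatropic rearrangement to an allene.

What is the reactant? It is an ether with one oxygen, O3, between two carbon frameworks. On one side O3 carries the vinyl group: C7, which bears one hydrogen, is bonded to O3 and doubly bonded to the methylene carbon C2. On the other side O3 carries C4, a stereocentre as drawn. C4 also bears one hydrogen, a trifluoroacetyl group and an ethynyl group, in which C8 is triply bonded to the terminal carbon C5, and C5 bears one hydrogen.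

What else changes in the same step? Four bonds change their order. C7-O3 rises to a double bond, and so does C4-C8. C2-C7 drops to a single bond. The triple bond C8-C5 becomes a double bond.

Which atoms make up the reacting core? At the saddle point C2, C7, O3, C4, C8 and C5 form a ring of six atoms, and the carbonyl of the trifluoroacetyl group is s-cis to the forming C4-C8 double bond. The trifluoroacetyl group stays on C4, with no bond inside it changing as drawn.

What is new in the product? It holds an aldehyde and an allene. The aldehyde carbon C7 bears O3, one hydrogen and the methylene carbon C2, now linked to C5. The allene runs through C4, C8 and C5, with the trifluoroacetyl group and a hydrogen on C4 and a hydrogen on C5.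

Gas phase, electronic energies, barriers from the reactant at its lowest located minimum; the geometries come from B3LYP-D3(BJ)/def2-SVP.

From B3LYP-D3(BJ)/def2-SVP to B3LYP-D3(BJ)/def2-TZVP this step's barrier goes from 23.8 kcal/mol to 21.9 kcal/mol: by -1.9 kcal/mol.

Eight of ten of the 112 steps of its class computed alike show a move between -1.8 kcal/mol and +0.3 kcal/mol, with a median of -1.1 kcal/mol: this step lies under the lower end of that span.

A next step of this class computed alike: its barrier at B3LYP-D3(BJ)/def2-SVP plus the class's median, give or take 1.4 kcal/mol, is what to expect at B3LYP-D3(BJ)/def2-TZVP: it held in eight of ten or more of these steps.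

Held against this step: the sum, 22.7 kcal/mol, lies 0.8 kcal/mol from the barrier at B3LYP-D3(BJ)/def2-TZVP, 21.9 kcal/mol: inside the allowance.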